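How high is the barrier for `CC(=O)[C:4](C)=[N+:7]=[N-:2].c1coc([C:8]#[CH:6])n1>>CC(=O)[C@@:4]1(C)[N:7]=[N:2][C:8](c2ncco2)=[CH:6]1`, and what does its transition state look like?

The first thought of a forecaster shown only these structures was that the acetyl group on C4 would withdraw electron density through conjugation. Hold that thought for a moment while we read the drawing together.

As drawn, from left to right, this step is a 1,3-dipolar cycloaddition of a diazo compound to an alkyne. Partner A is `CC(=O)[C:4](C)=[N+:7]=[N-:2]`, which bears N2, C4 and N7, and partner B is `[CH:6]#[C:8]c1ncco1`, which bears C6 and C8. On partner A, C4 carries the acetyl group and a methyl group, and it is joined to N7, which is joined to N2. On partner B, C8 carries the oxazole ring, and C6 is the end of the triple bond, with one hydrogen on it. Two bonds form, C4-C6 and N2-C8. They link the ends of partner A to the ends of partner B, and a ring of five atoms closes: C4, N7, N2, C8 and C6.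

Now to the rest of the forecast. Next the forecaster inferred that the diazo carbon would be somewhat deactivated as a nucleophile. It expected the alkyne to be only moderately activated. The forecaster judged that these two points should fix the barrier above the complex of the two partners. For the lengths, the forecaster reasoned that the two ends of the diazo group would differ in polarity. It expected the two new bonds to differ in length at the transition state, with C4-C6 the shorter. The forecaster pictured both of them as still long at that point. It pictured the alkyne as only beginning to bend. It thought the electronic reorganization would be well underway. The forecaster concluded that the transition state would be central.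

With those expectations laid out, we can go through the calculation one item at a time. What follows is free energy (harmonic, 1 atm) at ωB97M-V/def2-TZVP on geometries from B3LYP-D3(BJ)/def2-SVP in the gas phase, with each barrier counted from the complex of the two partners, wherever nothing else is named. For a first look, the saddle point stands at an 11.6 kcal/mol barrier in electronic energy above the separated molecules at B3LYP-D3(BJ)/def2-SVP in the gas phase. The figure your question is after comes next: a 22.9 kcal/mol barrier in free energy (harmonic, 1 atm) above the complex of the two partners at ωB97M-V/def2-TZVP//B3LYP-D3(BJ)/def2-SVP in the gas phase. The blind forecast of 26.0 kcal/mol for the barrier in free energy (harmonic, 1 atm) above the complex of the two partners at ωB97M-V/def2-TZVP//B3LYP-D3(BJ)/def2-SVP in the gas phase turned out 3.1 kcal/mol too high.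

Let us look at what the two partners pay at the saddle point. Each has to be deformed into its shape there, and the electronic distortion energy of partner B at B3LYP-D3(BJ)/def2-SVP in the gas phase, 9.9 kcal/mol, is smaller than that of partner A, 18.4 kcal/mol. Against this cost stands an electronic interaction energy of -16.6 kcal/mol between the two distorted partners at the transition state at B3LYP-D3(BJ)/def2-SVP in the gas phase. And the whole step, from one end of the path to the other? The calculation closes it with a reaction energy that comes to -38.1 kcal/mol in free energy (harmonic, 1 atm) between the minima at the two ends of the path at ωB97M-V/def2-TZVP//B3LYP-D3(BJ)/def2-SVP in the gas phase.

Now the geometry of the saddle point, starting with the new carbon-carbon bond. The optimised structure has C4-C6 at 2.16 Å at the transition state. The forecast of 2.20 Å for C4-C6 turned out 0.04 Å too long, which counts as a hit. Then comes the new bond to nitrogen, where the same structure has N2-C8 at 2.35 Å. The forecast of 2.60 Å for N2-C8 turned out 0.25 Å too long. For scale, the ring in the product has C4-C6 at 1.49 Å at the product end of the path and N2-C8 at 1.43 Å.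

That leaves the look of the transition state, which comes down to how far the bonds have come. By bond order is meant the Wiberg bond order in the IAO basis, by charge the IAO charge, at B3LYP-D3(BJ)/def2-SVP. The saddle point shows C4-C6 with a bond order of 0.33 at the transition state and N2-C8 with a bond order of 0.24. Inside the two partners it shows C4-N7 with a bond order of 1.23, C6-C8 with a bond order of 2.46 and N7-N2 with a bond order of 2.31. In terms of progress, C4-C6 stands at 33% of its change in bond order, and N2-C8 stands at 22% of its change in bond order. On average the two forming bonds stand at 27% of their change in bond order. The blind forecast that the transition state would be central does not hold: the transition state is early.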